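Begin at the reactant end of the path and take nothing on trust but the drawing: `Clc1ccccc1[C:7]#[N+:4][O-:1].CO[C:9]#[C:3]C>>CO[c:9]1[c:7](-c2ccccc2Cl)[n:4][o:1][c:3]1C`. Check the left side atom by atom. In the molecule with the chlorine, C7 carries the chlorinated benzene ring and is joined by a triple bond to N4. N4 bears the formal plus charge and is joined in turn to O1, which bears the formal minus charge. In the other molecule a triple bond joins C9 and C3; C9 carries the methoxy group and C3 the methyl group.

The step drawn here, read from left to right, is a 1,3-dipolar cycloaddition of a nitrile oxide to an alkyne.

Now check the right side against the left. Its new ring has five atoms, joined round as O1, N4, C7, C9 and C3, and the ring closes from C3 back to O1. Two bonds form as drawn, C7-C9 and O1-C3. Which ends meet? C7 meets C9, the carbon with the methoxy group, and O1 meets C3, the carbon with the methyl group. Every substituent stays where it was: the benzene ring on C7, the methoxy group on C9, the methyl group on C3. The chlorine stays on the benzene ring, on the carbon next to the one bonded to C7. The formal charges on N4 and O1 are gone from the right side, and no atom has been lost. Numbers lie outside the drawing and belong to the calculation.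

What follows is electronic energy at B3LYP-D3(BJ)/def2-SVP in the gas phase, with each barrier counted from the complex of the two partners, wherever nothing else is named. Bond orders are Wiberg bond orders in the IAO basis and charges are IAO charges.

Look at C7 and C9, and at O1 and C3: how far apart do they stand where the stretch of bond change opens? 1% into the stretch of the path in which the bonds change, the electronic energy at B3LYP-D3(BJ)/def2-SVP in the gas phase stands at 14.7 kcal/mol above the complex of the two partners; C7-C9 is 2.49 Å long (bond order 0.07), O1-C3 is 2.56 Å long (0.05).

A sceptic wants the transition state pinned down next: at what place on the path does it stand? The transition state comes at 23% of the stretch of the path in which the bonds change. And how far have the bond changes come there? Judged by how far the bond changes have come at the transition state, 19% on average (under 40% early, over 60% late), the transition state is early; the per cent of the stretch says where it lies on the way, which is another measure.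

How high does that transition state stand? The calculation finds a barrier of 19.2 kcal/mol above the complex of the two partners, in electronic energy at B3LYP-D3(BJ)/def2-SVP in the gas phase. Beside it stands a barrier of 21.2 kcal/mol above the complex of the two partners, in electronic energy at ωB97M-V/def2-TZVP//B3LYP-D3(BJ)/def2-SVP in the gas phase.

Return to the two new bonds and ask again. Further along the stretch, how long are C7-C9 and O1-C3, and what bond orders do they carry? 74% into the stretch of the path in which the bonds change, the electronic energy at B3LYP-D3(BJ)/def2-SVP in the gas phase stands at 25.4 kcal/mol below the complex of the two partners; C7-C9 is 1.60 Å long (bond order 0.98), O1-C3 is 1.82 Å long (0.76). The path goes on beyond the point at 74% of that stretch: the energy there is still 46.5 kcal/mol above the minimum at the product end of the path. The calculation gives a reaction energy that comes to -71.9 kcal/mol between the minima at the two ends of the path, in electronic energy at B3LYP-D3(BJ)/def2-SVP in the gas phase.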